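The question: in `O=[C:9]([CH:7]=[N+:5]=[N-:1])[CH2:6]C1CCCC1>>[N:1]#[N:5].O=[C:9]=[CH:7][CH2:6]C1CCCC1`, what becomes of C6-C7, C6-C9 and C7-N5, and what barrier does the step carry? The step drawn here, read from left to right, is a Wolff rearrangement. C6-C7 has to be made, and C6-C9 and C7-N5 have to be broken: one bond forms and two break. Two further bonds change their order, C9-C7 and N5-N1.

The reactant is a ketone with a diazo group on one side of its carbonyl carbon and a cyclopentylmethyl group on the other. C9 is that carbonyl carbon: it holds a double bond to oxygen and single bonds to C7 and C6. C7 is a carbon with one hydrogen, and it is double-bonded to N5. N5 carries a formal positive charge and is double-bonded in turn to the end atom N1, which carries a formal negative charge; the molecule as a whole is neutral. C6 is a methylene carbon, and its remaining bond goes to a carbon of a saturated five-membered ring. No bond of that ring changes, and the ring stays on C6.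

C7 gives up N5 and takes C6 in its place; C6 carries its ring and its two hydrogens with it from C9 to C7. N5 and N1 depart as neutral molecular nitrogen, in which N5-N1 rises to a triple bond. In the other product, a ketene, C9-C7 rises to a double bond: C9 now bears the oxygen and C7, each by a double bond, and C7 bears C6 and its hydrogen, with no formal charge left on any atom.

Counted from the reactant at its lowest located minimum: electronic energies, gas phase, geometries from B3LYP-D3(BJ)/def2-SVP throughout. 37.4 kcal/mol at M06-2X/def2-TZVP, 33.4 kcal/mol at ωB97M-V/def2-TZVP: this step's barrier moves by -4.0 kcal/mol between the two. The class's own record, 97 steps computed alike: a median move of -4.0 kcal/mol, eight of ten from -4.3 kcal/mol to -3.7 kcal/mol: this step lies inside that span. The barrier at M06-2X/def2-TZVP with the class's median added came within 0.3 kcal/mol of the barrier at ωB97M-V/def2-TZVP in eight of ten or more of these steps: allow for as much on a next step of the class. Held against this step: the sum, 33.4 kcal/mol, lies 0.0 kcal/mol from the barrier at ωB97M-V/def2-TZVP, 33.4 kcal/mol: inside the allowance.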